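Bonds to make and break, as labelled in `C[C:6]#[N+:4][N-:9][C:5](c1cc(F)cc(F)c1)=[O:7]>>C[c:6]1[n:4][n:9][c:5](-c2cc(F)cc(F)c2)[o:7]1`: C6-O7 is the one new bond, nothing breaks outright, and N9-C5, C6-N4 and C5-O7 change order. The step drawn here, read from left to right, is a ring closure of an N-acyl nitrile imine to a 1,3,4-oxadiazole.

Note for later, reading the reactant along its chain. A methyl group sits on C6. C6 is triple-bonded to N4, and N4 carries a formal positive charge. Next along the chain comes N9, with a formal negative charge, so the molecule is neutral overall. N9 is singly bonded to C5, the carbonyl carbon, and C5 has its double bond to O7. The remaining substituent on C5 is a phenyl ring with a fluorine on each of its two meta positions. One molecule stands on each side of the arrow: nothing comes in and nothing leaves.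

Now the changes. O7 and C6 are the two ends that have to join, and C6-O7 closes the ring. N9-C5 rises to a double bond. C5-O7 drops to a single bond. C6-N4 drops from triple to double. Neither the methyl group nor the fluorinated ring has a bond among these changes.

The product holds a new five-membered ring of two carbons, two nitrogens and one oxygen, and its drawing has no formal charges. In that ring, O7 bridges C5 and C6, C6 bears the methyl group and C5 bears the fluorinated phenyl ring.

The geometries come from B3LYP-D3(BJ)/def2-SVP; the barriers, electronic energies in the gas phase, count from the reactant at its lowest located minimum. 8.0 kcal/mol at B3LYP/def2-SVP, 7.2 kcal/mol at B3LYP-D3(BJ)/def2-SVP: this step's barrier moves by -0.8 kcal/mol between the two. For that change the class's median is -1.1 kcal/mol over 97 steps computed alike; eight of ten lie between -1.2 kcal/mol and -0.8 kcal/mol; this step lies at the upper edge of that span. What to allow for on a next step of this class computed alike: 0.3 kcal/mol around the barrier at B3LYP/def2-SVP with the class's median added, as in eight of ten or more of these steps. This step's own sum, 6.9 kcal/mol, misses its barrier at B3LYP-D3(BJ)/def2-SVP by 0.3 kcal/mol: within the allowance; without the median added the miss is 0.8 kcal/mol; this step is itself among the 97 steps counted.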